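Seeing `CC(C)C[C@@:7](C1CC1)([C:8](=[O:9])[O-:3])[N+:10](=[O:1])[O-:2]>>CC(C)C[C:7](C1CC1)=[N+:10]([O-:1])[O-:2].[C:8](=[O:9])=[O:3]` on our board, the forecaster reasoned that everything would hang on how well the nitro group would take up the departing negative charge. As drawn, from left to right, this step is a loss of carbon dioxide from a nitroacetate anion. Let us read the drawing slowly. C7 carries an isobutyl chain, a cyclopropyl ring, the carboxylate carbon C8 and the nitro nitrogen N10. The one bond drawn to break is C8-C7, and on the right C7-N10 and O3-C8 each rise to a double bond and N10-O1 drops to a single bond, with O1 and O2 both negative on N10. Carbon dioxide leaves as a molecule of its own.

Now we follow the forecaster's line. The electron pair left on C7 should shift into the nitro group, and the anion that results should be more stable than a bare carbanion. C7 would also go from tetrahedral to planar, and the forecaster thought that this would help the step along. The cyclopropyl ring might overlap with the forming carbon-nitrogen double bond and offer some extra help at the transition state. Against all this, the forecaster reasoned that moving charge off O3 and O9 toward the nitro oxygens would carry a cost. The forecaster guessed a barrier from that balance. The forecaster reasoned that charge would have to reach the nitro group in substantial measure before the bond was gone. The forecaster guessed a length for C8-C7 from that thought. The carbon dioxide fragment should already be bending toward linearity at that point, and C7 should be largely planar. The forecaster concluded that this would be a central transition state.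

Now we turn to the calculation. The level is ωB97M-V/def2-TZVP//B3LYP-D3(BJ)/ma-def2-SVP (with p functions on hydrogen) in a conductor-like polarizable continuum model of water, the energies are given in electronic energy and a barrier is counted from the reactant at its lowest located minimum, unless something else is named; the geometries were optimised in that medium too. The calculation gives a 21.2 kcal/mol barrier at ωB97M-V/def2-TZVP//B3LYP-D3(BJ)/ma-def2-SVP (with p functions on hydrogen) in a conductor-like polarizable continuum model of water, in electronic energy, above the reactant at its lowest located minimum. The blind forecast of 22.0 kcal/mol for the barrier in electronic energy above the reactant at its lowest located minimum at ωB97M-V/def2-TZVP//B3LYP-D3(BJ)/ma-def2-SVP (with p functions on hydrogen) in a conductor-like polarizable continuum model of water came out 0.8 kcal/mol too high, which counts as a hit. For the step as a whole we write down a reaction energy of 14.4 kcal/mol at ωB97M-V/def2-TZVP//B3LYP-D3(BJ)/ma-def2-SVP (with p functions on hydrogen) in a conductor-like polarizable continuum model of water, in electronic energy, between the separate, relaxed molecules of the two sides.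

Now the bond that the whole step turns on. The path runs from C8-C7 measuring 1.59 Å at the reactant end of the path to C8-C7 measuring 2.22 Å at the transition state. The forecast of 2.20 Å for C8-C7 came out 0.02 Å too short, which counts as a hit. The bond orders are of Wiberg's kind, in the IAO basis and the charges are IAO charges, at B3LYP-D3(BJ)/ma-def2-SVP (with p functions on hydrogen). The charges on the two carbons of that bond come next. The optimised structures have 0.52 e on C8 at the reactant end of the path and 0.60 e on C8 at the transition state. Beside these we write 0.02 e on C7 at the reactant end of the path and -0.04 e on C7 at the transition state.

Now the bonds around the two fragments, all at the saddle point. The departing fragment has a bond order of 1.77 for O3-C8 and a bond order of 1.76 for C8-O9. Around N10 the structure has a bond order of 1.22 for C7-N10, a bond order of 1.26 for N10-O1 and a bond order of 1.28 for N10-O2. Along the path the bonds change in one stage. For the bond that breaks we have a bond order of 0.26 for C8-C7 at the transition state, and C8-C7 has covered 69% of the way to its product bond order. That brings us to where the saddle point lies on the path. The blind forecast that the transition state would be central does not hold: this is a late transition state.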